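How high is the barrier for this step, and what does its transition state look like?

The forecaster could see the structures, the bonds that change, the level and the medium, and it could see no number of the calculation. So let us begin where it began, with the step as drawn: `CS[c:6]1o[cH:7][cH:3][cH:1]1.COC(=O)OC[CH:8]=[O:2]>>COC(=O)OC[C@H:8]1[C@@:6]2(SC)O[C@H:7]([CH:3]=[CH:1]2)[O:2]1`

As drawn, from left to right, this step is a hetero-Diels-Alder reaction of a diene with a heterodienophile.

Here partner A is `CS[c:6]1[cH:1][cH:3][cH:7]o1`, which bears C1, C3, C6 and C7, and partner B is `COC(=O)OC[CH:8]=[O:2]`, which bears O2 and C8. Partner A is a five-membered ring made of C6, C1, C3, C7 and one oxygen, and C6 carries the methylthio group. In partner B, C8 is the aldehyde carbon, double-bonded to O2, and it carries a side chain that ends in the carbonate group. Reading the two sides against each other, two bonds form: C6-C8 and C7-O2. C1-C3 rises to a double bond, and C6-C1, C3-C7 and C8-O2 each drop to a single bond.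

Now follow the forecaster, starting with the height of the climb. The forecaster reasoned that the ring would give up a good part of its stabilisation on the way to the transition state. It reasoned that a carbonyl group would be a reluctant two-atom partner. It expected a climb above that of a carbon-only partner, since no catalyst or acid would activate the aldehyde.

Next it turned to the two new bonds. The forecaster mistakenly thought the methylthio group would make C6 the most nucleophilic end of the ring, whereas this donor makes the far end, C7, the more nucleophilic one. It reasoned that the carbonate group would make C8 more electrophilic. It argued, from its mistaken premise about C6, that C7 would be the less nucleophilic end, and it also argued that O2 would be the poorer acceptor. It concluded that C6-C8 should be clearly more advanced at the transition state than C7-O2. The forecaster pictured a C6-C8 distance near that of a partly formed carbon-carbon bond, and it expected a noticeably longer C7-O2 distance.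

Last came the position of the transition state along the path. The forecaster assumed the overall reaction would be only modestly exothermic, and it expected a transition state that was not especially early. It judged that the advanced carbon-carbon bond and the loosely formed carbon-oxygen bond would average to a central position.

Now the calculation. It locates a saddle point with a single imaginary frequency of 553i cm-1, and the path runs in one stage.

Take the new carbon-carbon bond. The structures along the path carry a C6-C8 distance of 1.58 Å at the product end of the path and a C6-C8 distance of 1.94 Å at the transition state. The forecast of 2.08 Å for C6-C8 turned out 0.14 Å too long, which counts as a hit.

Over on the carbon-oxygen side, the path carries a C7-O2 distance of 1.44 Å at the product end of the path and a C7-O2 distance of 1.93 Å at the transition state. The forecast of 2.30 Å for C7-O2 turned out 0.37 Å too long.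

Lengths give only part of the answer, so we turn to the electrons shared between the atoms. Charges are IAO charges and bond orders are Wiberg bond orders in the IAO basis, at B3LYP-D3(BJ)/def2-SVP. The two new bonds stand at a C6-C8 bond order of 0.55 at the transition state and a C7-O2 bond order of 0.42. The old carbonyl link shows a C8-O2 bond order of 1.33. Around the ring, the computed structure has a C6-C1 bond order of 1.17, a C3-C7 bond order of 1.21 and a C1-C3 bond order of 1.64. C6-C8 has covered 60% of the way to its product bond order, and C7-O2 has covered 46% of the way to its product bond order. On average the two forming bonds stand at 53% of their change in bond order. The blind forecast that the transition state would be central holds: this is a central transition state.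

Turning to the motion at the saddle point, C6-C8 makes up 59% of the stretching of the two forming bonds in the imaginary mode, and C7-O2 makes up 41% of the stretching of the two forming bonds in the imaginary mode.

Charge shifts between the molecules as well: partner A has given up 0.28 e of charge at the transition state, and partner B has taken up 0.28 e of charge at the transition state. On the aldehyde carbon, the path has 0.27 e on C8 at the reactant end of the path and 0.10 e on C8 at the transition state. On the aldehyde oxygen, it has -0.37 e on O2 at the reactant end of the path and -0.47 e on O2 at the transition state.

Now the energies. Here the level is ωB97X-D/def2-SVP//B3LYP-D3(BJ)/def2-SVP in the gas phase, energies are told in electronic energy and a barrier is measured from the separated molecules, save where something else is named. This step's numbers are for its exo transition state. Reshaping each molecule costs energy, and the contact between the two pays some of it back. The 32.2 kcal/mol of electronic energy to distort partner A, the 21.9 kcal/mol of electronic energy to distort partner B and the electronic interaction energy of -32.1 kcal/mol between them add up to the barrier of 22.0 kcal/mol in electronic energy above the separated molecules at B3LYP-D3(BJ)/def2-SVP in the gas phase. The electronic distortion energy of partner B at B3LYP-D3(BJ)/def2-SVP in the gas phase, 21.9 kcal/mol, is smaller than that of partner A, 32.2 kcal/mol.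

For the step as a whole, the calculation arrives at a reaction energy that comes to -1.5 kcal/mol between the separate, relaxed molecules of the two sides, in electronic energy at ωB97X-D/def2-SVP//B3LYP-D3(BJ)/def2-SVP in the gas phase.

That leaves the height you asked about, where the computed answer is a 23.9 kcal/mol barrier above the separated molecules, in electronic energy at ωB97X-D/def2-SVP//B3LYP-D3(BJ)/def2-SVP in the gas phase. The blind forecast of 28.0 kcal/mol for the barrier in electronic energy above the separated molecules at ωB97X-D/def2-SVP//B3LYP-D3(BJ)/def2-SVP in the gas phase turned out 4.1 kcal/mol too high.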